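Here is the problem as it is set. Take the reaction `C[C:5](O)=[O:2].C#[C:1][C:9](=O)[OH:8]>>C#[C:1][C:5](C)(O)[OH:2].O=[C:9]=[O:8]`. How high is the barrier, and what kind of transition state does the calculation find, judged by how much the bonds have changed there?

The RGD1 data set reports no path followed from this saddle point at a DFT level; it assigned the saddle point to this reaction with a trained classifier. The saddle point and the energies are the set's: electronic energies at B3LYP-D3/TZVP in the gas phase, each side as the set optimised it, each molecule on its own. Ours, at B3LYP-D3(BJ)/def2-SVP on the set's geometries, are the bond orders (Wiberg, IAO basis) and the IAO charges.

Begin, as you always do, with the drawn structures. What has to change? C5-C1 forms and O2-H8 forms. C9-C1 breaks and O8-H8 breaks. In the products C5 carries the alkynyl group, and the carboxyl carbon C9 leaves as carbon dioxide. How are the reacting atoms arranged at the transition state? They form a ring of six atoms.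

What would you say before seeing any number? The forecaster reasoned that breaking a bond to an sp carbon should cost a good deal. It thought that the carbonyl carbon of a carboxylic acid should be a poor place for attack. The forecaster argued that the sp carbon should tolerate developing carbanion character, and that this should ease the loss of carbon dioxide. On the proton, the forecaster pictured H8 sitting largely on O2, with its old bond expected to be stretched beyond a normal length. The new carbon-carbon bond should still be long, the forecaster judged.

Now the energies. For the climb the calculation gives a barrier of 35.7 kcal/mol above the separate reactants. The blind forecast of 45.0 kcal/mol for the barrier was 9.3 kcal/mol too high. Between the two sides stands a -3.3 kcal/mol reaction energy, and the way back has a reverse barrier of 39.0 kcal/mol above the separate products.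

Where do the atoms stand at the saddle point? The optimised structure has 1.96 Å for C5-C1 and 1.03 Å for O2-H8 and 1.76 Å for C9-C1 and 1.49 Å for O8-H8 at the transition state. On the new carbon-carbon contact: the forecast of 2.10 Å for C5-C1 was 0.14 Å too long, which counts as a hit. As for the old bond of the proton, the forecast of 1.50 Å for O8-H8 was 0.01 Å too long, which counts as a hit.

How much has each bond changed? For the two bonds to H8, O2-H8 has made 74% of its change in bond order, and O8-H8 has made 75% of its change in bond order. For the two bonds to C1, C5-C1 has made 46% of its change in bond order, and C9-C1 has made 42% of its change in bond order. Over all four, the four forming and breaking bonds have made 59% of their change in bond order on average, and this is a central transition state.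

Answer: a barrier of 35.7 kcal/mol above the separate reactants at B3LYP-D3/TZVP; a central transition state. A second calculation, at the more reliable ωB97M-V/def2-TZVP//B3LYP-D3(BJ)/def2-SVP and with each molecule at its lowest located minimum, gives this step a forward barrier of 44.4 kcal/mol.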